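`CC(C)O/[C:8]([CH:4]=[CH2:6])=[CH:7]/[C:9](C)=[C:5]=O`

An isopropoxy group on C8 and a methyl group on C9 stand next to the reacting atoms in this drawing: `CC(C)O/[C:8]([CH:4]=[CH2:6])=[CH:7]/[C:9](C)=[C:5]=O>>CC(C)O[C:8]1=[CH:4][CH2:6][C:5](=O)[C:9](C)=[CH:7]1`. The step drawn here, read from left to right, is a six-electron ring closure of a dienylketene to a cyclohexa-2,4-dienone. The reactant is an open chain of six carbons, running C6, C4, C8, C7, C9, C5. C6 is a methylene end with two hydrogens, double-bonded to C4, which carries one hydrogen. C7 also carries one hydrogen and lies between the two substituted carbons, C8 and C9. C5 is the ketene carbon at the other end: it holds no hydrogen and has double bonds to its oxygen and to C9. The bond that forms is C5-C6, which joins the two ends of the chain. C4-C6 drops to a single bond, C7-C8 drops to a single bond and C5-C9 drops to a single bond. C8-C4 rises to a double bond and C9-C7 rises to a double bond. The product `C[C:9]1=[CH:7][C:8](OC(C)C)=[CH:4][CH2:6][C:5]1=O` has a six-membered carbon ring, in which C5 is a ketone carbon and C6 a methylene carbon bonded to it. The geometries come from B3LYP-D3(BJ)/def2-SVP; the barriers, electronic energies in the gas phase, count from the reactant at its lowest located minimum. 13.8 kcal/mol at B3LYP/def2-SVP, 12.5 kcal/mol at B3LYP-D3(BJ)/def2-SVP: this step's barrier moves by -1.3 kcal/mol between the two. Over 115 steps of the class, computed alike, that change has a median of -2.0 kcal/mol; its middle eight tenths run from -3.6 kcal/mol to -1.0 kcal/mol: this step lies inside that span. An estimate for a next step of the class computed alike: its barrier at B3LYP/def2-SVP and the class's median on top, 1.6 kcal/mol either way, for the barrier at B3LYP-D3(BJ)/def2-SVP; eight of ten or more of the counted steps bear that out. Taken as it is, this step's barrier at B3LYP/def2-SVP misses the one at B3LYP-D3(BJ)/def2-SVP by 1.3 kcal/mol; with the median added it reads 11.8 kcal/mol and misses by 0.7 kcal/mol: within the allowance. The 115 steps counted do not include this step.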